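`N#Cc1ccc([N:7]=[N+:1]=[N-:6])cc1.C/[CH:8]=[CH:5]\C=O`

We begin with the ring of five reacting atoms: N7, N1 and N6 from the left-hand molecule on the board, C5 and C8 from the other one. Here is the reaction as drawn, with those labels on it: `N#Cc1ccc([N:7]=[N+:1]=[N-:6])cc1.C/[CH:8]=[CH:5]\C=O>>C[C@H:8]1[N:6]=[N:1][N:7](c2ccc(C#N)cc2)[C@H:5]1C=O`. As drawn, from left to right, this step is a 1,3-dipolar cycloaddition of an azide to an alkene. Let us read the left side slowly. N1 stands in the middle of the three nitrogens with a formal plus charge, and N6 at the outer end has a formal minus charge. N7 is the nitrogen that carries the aromatic ring with the cyano group. In the other molecule C5 and C8 share the double bond; C5 carries the aldehyde group and C8 carries the methyl group.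

Now the right side. Two bonds form, N7-C5 and N6-C8, so the five atoms close into a ring that runs C5, C8, N6, N1, N7 and back to C5. In the same step C5-C8 drops to a single bond, and N7-N1 drops to a single bond too. The aromatic ring, the aldehyde group and the methyl group stay as they are, each on its own atom of the new ring, and C5 and C8 are stereocentres as drawn.

Two conventions go on the board. By bond order is meant the Wiberg bond order in the IAO basis. Here the level is B3LYP-D3(BJ)/def2-SVP in the gas phase, energies are told in electronic energy and a barrier is measured from the complex of the two partners, save where something else is named.

We keep our eyes on N7-C5 and N6-C8 along the path, and the point at 3% of the stretch of the path in which the bonds change has an electronic energy at B3LYP-D3(BJ)/def2-SVP in the gas phase of 9.2 kcal/mol above the complex of the two partners, with 2.55 Å for N7-C5 (bond order 0.05), 2.54 Å for N6-C8 (0.07).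

What does it cost to cross the pass between the two ends? The calculation gives a barrier that comes to 19.3 kcal/mol above the complex of the two partners, in electronic energy at B3LYP-D3(BJ)/def2-SVP in the gas phase. Right beside it we write a barrier that comes to 23.8 kcal/mol above the complex of the two partners, in electronic energy at ωB97M-V/def2-TZVP//B3LYP-D3(BJ)/def2-SVP in the gas phase.

Where does the transition state lie on the stretch? 45% of the stretch of the path in which the bonds change lies before the transition state. And how do we class it, as early or as late? Early or late is judged here by the bond orders: on average the two forming bonds have come 38% of their way at the transition state (early under 40%, late over 60%), which makes it early; the place on the way, in per cent of the stretch, is a second measure. The path has a single stage.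

Beyond the transition state we go back to N7-C5 and N6-C8, and the point at 96% of the stretch of the path in which the bonds change has an electronic energy at B3LYP-D3(BJ)/def2-SVP in the gas phase of 5.5 kcal/mol below the complex of the two partners, with 1.62 Å for N7-C5 (bond order 0.86), 1.50 Å for N6-C8 (0.95). The path goes on beyond the point at 96% of that stretch: the energy there is still 12.6 kcal/mol above the minimum at the product end of the path. For the whole step we write down a -18.1 kcal/mol reaction energy between the minima at the two ends of the path, in electronic energy at B3LYP-D3(BJ)/def2-SVP in the gas phase.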